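Take the reactant as drawn, in `[H]/N=[CH:4]\[CH:3]=[C:6](\C)[O:7]O>>C[C:6]#[CH:3].[H]/N=[CH:4]\[O:7]O`, and you find a methyl group and a hydroperoxy group on C6, with C3 as its doubly bonded neighbour, and an imine group on C4 at the other end of the chain. A class here gathers steps in which the same bonds change; in this step a carbon-oxygen bond forms, a carbon-carbon bond breaks, a carbon-oxygen bond breaks and a carbon-carbon double bond becomes a triple bond; its fellow members are steps that start from one molecule, from a public data set, recomputed here. Membership goes by the changing bonds and by which of them share an atom, not by what else the molecule bears; the largest member has 10 non-hydrogen atoms. What exactly is the reactant? It is an open chain with no ring as drawn: the nitrogen bears one hydrogen and is double-bonded to C4, C4 bears one hydrogen and is single-bonded to C3, and C3 bears one hydrogen and is double-bonded to C6. What hangs on O7? O7 is bonded to C6 on one side and to a second oxygen on the other, and that second oxygen bears a hydrogen. Which bonds change? C4-O7 forms, joining two atoms that have C3 and C6 between them in the drawn chain. C3-C4 breaks, C6-O7 breaks, and C6-C3 rises to a triple bond. At the saddle point the reacting atoms C3, C4, C6 and O7 form a ring of four atoms. And what do you get? One molecule gives two: propyne, with a hydrogen on C3 and the methyl group on C6 at the ends of the new triple bond, and an imine whose carbon C4 now bears the hydroperoxy group through O7. Barriers from the minimum at the reactant end of the path, in electronic energy, in the gas phase, on geometries optimised at B3LYP-D3(BJ)/def2-SVP. This step's barrier is 89.4 kcal/mol at B3LYP/def2-SVP and 89.3 kcal/mol at B3LYP-D3(BJ)/def2-SVP: it moves by -0.1 kcal/mol. That move has a median of +0.1 kcal/mol in its class (87 steps computed alike) and runs from -0.6 kcal/mol to +0.7 kcal/mol in eight of ten: this step lies inside that span. The class's median move is small, +0.1 kcal/mol, so it is the allowance that counts; what carries over to a next step computed alike is the barrier at B3LYP/def2-SVP plus the class's median, with an allowance of 0.7 kcal/mol, as an estimate of the barrier at B3LYP-D3(BJ)/def2-SVP: the sum lay that near in eight of ten or more of the steps counted. Taken as it is, this step's barrier at B3LYP/def2-SVP misses the one at B3LYP-D3(BJ)/def2-SVP by 0.1 kcal/mol; with the median added it reads 89.5 kcal/mol and misses by 0.2 kcal/mol: within the allowance; for this one step adding the median widens the miss. This step belongs to the 87 steps counted.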